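The question is which bonds change in this step that starts from one molecule, and what margin belongs on the barrier of a further step of its class. In `N#C[CH2:7][CH:5](O)[C-:8]=[NH2+:6]>>N#C[CH2:7]/[C:8]([NH2:6])=[CH:5]/O`, C5 carries a hydroxyl group and one hydrogen, C7 is a methylene carbon bearing the cyano group, and C8, bonded to C5, has a double bond to N6. The steps classed with this one are steps that start from one molecule, taken from a public data set and computed anew; they share one pattern of bonds with it: a carbon-carbon bond forms, a carbon-carbon bond breaks, a carbon-carbon single bond becomes a double bond and a carbon-nitrogen double bond becomes a single bond. For the class it counts which bonds change and which of them share an atom, nothing else in the molecule; no member has more than 9 non-hydrogen atoms. C8 bears no hydrogen and carries a formal negative charge, while N6 bears two hydrogens and a formal positive charge. These two opposite formal charges stand on adjacent atoms of an overall neutral, open-chain reactant. C5 is the central carbon of the reacting chain, bonded to both C7 and C8, and C7 has no bond to C8 as drawn. In the step, C7-C5 breaks and C7-C8 forms, and the methylene carbon with its cyano group changes its partner from C5 to C8. C8-C5 rises to a double bond and C8-N6 drops to a single bond. At the saddle point, C5, C7 and C8 form a three-membered ring, and N6 lies outside it. In the product the formal charges are gone: C8 now bears an amino group, the cyanomethyl chain and a double bond to C5, which bears the hydroxyl group and one hydrogen. One level throughout, B3LYP-D3(BJ)/def2-SVP, geometries and harmonic frequencies included; 298.15 K, an ideal gas at 1 atm; in this class one molecule passes through the saddle point; each barrier is taken from the minimum at the reactant end of the path. A free energy of activation holds more than the electronic barrier: the changes in zero-point energy and thermal enthalpy, and the entropy change times minus the temperature. This step's barrier: 36.0 kcal/mol in electronic energy, 34.6 kcal/mol in free energy; the correction is -1.4 kcal/mol. 114 of this class's steps give a median correction of -1.3 kcal/mol; their middle four fifths span -2.2 kcal/mol to -0.5 kcal/mol; the step told here lies inside that range. Taking 1.3 kcal/mol off the electronic barrier of each of these steps gave the one in free energy to within 0.9 kcal/mol in at least four cases in five: the margin to keep. Applied here the rule yields 34.7 kcal/mol, the calculation 34.6 kcal/mol; that leaves 0.1 kcal/mol, which is inside the margin.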